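`C[c:6]1nc[cH:3][n:8][n:1]1.COC[C:4]#[CH:5]`

Methyl group on C6, methoxymethyl group on C4, a hydrogen each on C3 and C5, as drawn: `C[c:6]1nc[cH:3][n:8][n:1]1.COC[C:4]#[CH:5]>>COC[c:4]1[cH:3]cn[c:6](C)[cH:5]1.[N:8]#[N:1]`. As drawn, from left to right, this step is a Diels-Alder reaction of a triazine or pyridazine with an alkyne in which dinitrogen leaves in the same kinetic step. From the saddle point the path followed at this level leads down to the aromatic ring and dinitrogen and passes the bicyclic adduct's geometry without stopping at a minimum.

The left side holds a six-membered triazine ring and a terminal alkyne carrying the methoxymethyl group. In the triazine, C6 and C3 stand opposite each other. N1 and N8 are adjacent ring nitrogens on one side between them, with C6 bonded to N1 and C3 bonded to N8. The third ring nitrogen and an unlabelled ring carbon lie on the other side. In the alkyne, C4 and C5 share the triple bond, and the methoxymethyl group is attached to C4 through its methylene carbon. The new bonds on the product side are C6-C5 and C3-C4. Gone are C6-N1 and N8-C3. The right side holds two molecules. One is dinitrogen, with N1 and N8 joined by a triple bond. The other is a pyridine, whose ring nitrogen is the unlabelled nitrogen of the triazine. In that ring, C5 stands between C6, with its methyl group, and C4, with its methoxymethyl group, and C3 is the other ring neighbour of C4.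

The geometries come from B3LYP-D3(BJ)/def2-SVP and stay the same at both levels; all energies are electronic energies in the gas phase; by reaction energy is meant the difference between the separate, relaxed molecules of the two sides. The reaction energy of this step is -99.4 kcal/mol at B3LYP-D3(BJ)/def2-SVP, -101.0 kcal/mol at ωB97M-V/def2-TZVP; the shift is -1.6 kcal/mol. Within the class, over 156 counted steps, the median shift is -2.1 kcal/mol, with eight of ten between -3.2 kcal/mol and -1.1 kcal/mol; this step, one of those counted, lies inside that span. For a further step of this class, the estimate of the reaction energy at ωB97M-V/def2-TZVP is the value at B3LYP-D3(BJ)/def2-SVP less 2.1 kcal/mol, give or take 1.1 kcal/mol (how far that span reaches from its median); it is the shift's spread that the margin measures: how near either level comes to the true value is another matter. On this step: -99.4 kcal/mol less 2.1 kcal/mol gives -101.5 kcal/mol; the calculation at ωB97M-V/def2-TZVP has -101.0 kcal/mol, 0.5 kcal/mol away, inside the margin.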